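Which bonds have to be made and broken here? Read them off the reaction as drawn: `C[C:1](=O)[N:5](C)/[C:2](C)=[N:9]/c1cc(F)cc(F)c1>>C[C:1](=O)[N:9](c1cc(F)cc(F)c1)/[C:2](C)=[N:5]/C`. As drawn, from left to right, this step is a 1,3-shift of an acyl group between the two nitrogens of an amidine.

One bond is made, C1-N9, and one is broken, C1-N5. What else has to change? Look at the amidine carbon: N5-C2 rises to a double bond, and C2-N9 drops to a single bond. That gives you four labelled atoms to follow: C1, N5, C2 and N9.

What does each of them carry in the reactant? C1 is the carbonyl carbon of an acetyl group, so it bears its oxygen and a methyl group, and its third partner is N5. N5 is a nitrogen with three single bonds: one to C1, one to a methyl group and one to C2. C2 bears a methyl group of its own and joins the two nitrogens. N9 has its double bond to C2 and a single bond to a phenyl ring. That ring carries two fluorine atoms, and both stand meta to the ring carbon bonded to N9.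

Which groups stay where they are? All three methyl groups keep their places, on C1, on N5 and on C2, and the aryl ring stays on N9. The carbonyl oxygen stays on C1. Reactant and product are isomers of each other.

What is new in the product? The acetyl group now stands on N9, which has three single bonds, to C1, to C2 and to the aryl ring. N5 now bears its methyl group and a double bond to C2.

Both barriers count from the reactant at its lowest located minimum, at B3LYP-D3(BJ)/def2-SVP in the gas phase, with geometries and harmonic frequencies of that level; in this class one molecule passes through the saddle point. Added here is the change in zero-point energy, the energy that a molecule's vibrations keep even at absolute zero. In electronic energy 30.3 kcal/mol, with zero-point energy 28.5 kcal/mol: this reaction's correction comes to -1.8 kcal/mol. Four in five of 59 counted reactions of the class show a correction from -2.0 kcal/mol to -1.4 kcal/mol, median -1.7 kcal/mol. Among these reactions a correction of -1.7 kcal/mol brought the electronic barrier to the one with zero-point energy, within a margin of 0.3 kcal/mol, in at least four cases in five. 30.3 kcal/mol less 1.7 kcal/mol leaves 28.6 kcal/mol; computed: 28.5 kcal/mol; the gap, 0.1 kcal/mol, lies inside the margin.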